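Take the reactant `CO/[CH:8]=[CH:5]\[O:4][CH2:6]/[CH:1]=[CH:2]/C` and walk along it from the methoxy end. C8 carries the methoxy group and is double-bonded to C5. C5 is bonded to O4, and O4 to the methylene carbon C6. C6 is bonded to C1, C1 is double-bonded to C2, and C2 carries a methyl group. The two substituents therefore sit on the two ends of a chain of six atoms, with a double bond at each end of that chain and O4 in its middle. The double bond between C8 and C5 is drawn cis, with the methoxy group and O4 on one side; the double bond between C1 and C2 is drawn trans.

Which bonds have to change? C8-C2 forms and O4-C6 breaks. C5-O4 rises to a double bond, and so does C6-C1. C8-C5 drops to a single bond, and so does C1-C2. On the product side, C5 and O4 make an aldehyde group, C1 and C6 make a vinyl group, and C8 and C2 are stereocentres, each still holding its own substituent.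

Both paths make and break these same bonds, and the reacting atoms form a ring of six atoms in each. The fork lies in the name of that ring's shape: boat on one path, chair on the other. The boat path ends in `[CH2:6]=[CH:1][C@H:2](C)[C@H:8]([CH:5]=[O:4])OC`, the chair path in `[CH2:6]=[CH:1][C@H:2](C)[C@@H:8]([CH:5]=[O:4])OC`, and these two products are drawn with opposite configurations at C8 and with one configuration at C2.

By bond order is meant the Wiberg bond order in the IAO basis, by charge the IAO charge, at B3LYP-D3(BJ)/def2-SVP. How far has the breaking bond come on each path, and has the forming bond kept pace with it? How high does each transition state lie? Does anything in the structures at those two points tell them apart?

Begin with the boat ring, where O4-C6 has covered 67% of the way to its product bond order at the boat transition state. Set beside the new carbon-carbon bond, O4-C6 is further along than C8-C2 at the boat transition state.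

Now the chair ring, where O4-C6 has covered 62% of the way to its product bond order at the chair transition state. Here too the two bonds can be set side by side: at the chair transition state, O4-C6 is further along than C8-C2. As for the place of each saddle point along its path, the transition state is central in both paths.

That leaves the heights. Energies are given in electronic energy at ωB97M-V/def2-TZVP//B3LYP-D3(BJ)/def2-SVP in the gas phase, unless something else is named, and a barrier is counted from the reactant at its lowest located minimum. Measuring both saddle points from the one reactant, going from the chair path to the boat path raises the barrier in electronic energy above the reactant at its lowest located minimum at ωB97M-V/def2-TZVP//B3LYP-D3(BJ)/def2-SVP in the gas phase by 4.3 kcal/mol, from 29.5 kcal/mol to 33.8 kcal/mol. On these barriers, the chair path is favoured over the boat path, of the paths computed.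

Where do the two transition states part, and where do they match? Going through the forming bond and the charges on the ring atoms, the two paths are about the same in the share of its change in bond order that C8-C2 has made, the charge on C8, the charge on O4, the charge on C6 and the charge on C2, all at the transition state.

What of the two products, drawn apart at C8? For the two sides of the reaction, the reaction energy in electronic energy between the separate, relaxed molecules of the two sides at ωB97M-V/def2-TZVP//B3LYP-D3(BJ)/def2-SVP in the gas phase on the chair path, -18.7 kcal/mol, and that on the boat path, -18.5 kcal/mol, are about the same.

One further reading remains, from the method used to optimise the structures: the barrier in electronic energy above the reactant at its lowest located minimum at B3LYP-D3(BJ)/def2-SVP in the gas phase on the boat path, 25.7 kcal/mol, is higher than that on the chair path, 22.3 kcal/mol.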